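A phenyl ring and a methoxycarbonyl group sit at the two ends of the reactant, with two nitrogens in the chain between them: `COc1cccc([C:3]#[N+:1][N-:5][C:4](OC)=[O:2])c1>>COc1cccc(-[c:3]2[o:2][c:4](OC)[n:5][n:1]2)c1`. The step drawn here, read from left to right, is a ring closure of an N-acyl nitrile imine to a 1,3,4-oxadiazole. The ring closes through the carbonyl oxygen of the alkoxycarbonyl group on nitrogen, not through that group's alkoxy oxygen.

What stands at each reacting atom in the reactant? C3 bears the phenyl ring, and that ring has a methoxy group of its own meta to C3. C3-N1 is drawn as a triple bond. N1 carries a formal positive charge and N5 a formal negative charge, on adjacent atoms. C4 bears a methoxy group, and C4-O2 is drawn as a double bond.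

How many molecules stand on each side? One on each: the product is an isomer of the reactant, and the open chain of the left side has become a ring on the right.

What is the product? It is a neutral molecule with a five-membered ring made of one oxygen, two nitrogens and two carbons, and the formal charges of the left side are gone.

Which bond is new? C3-O2 forms, and this one bond closes the ring.

Which bonds are gone? No connection between two atoms is cut; the losses are in bond multiplicity, read from a Kekulé drawing of the product. C3-N1 drops from a triple to a double bond. C4-O2 drops to a single bond. N5-C4 rises to a double bond.

Each reaction energy is the difference between the reactant and the product, each at its lowest located minimum: what the product side has, less what the reactant side has; the class is one in which one molecule becomes another; geometries, harmonic frequencies and energies are all computed at B3LYP-D3(BJ)/def2-SVP in the gas phase. In electronic energy the reaction energy is -22.0 kcal/mol, with zero-point energy -20.5 kcal/mol: this step's correction comes to +1.5 kcal/mol. Zero-point energy is what vibrations hold even at absolute zero; the number of molecules stays the same, so no free motion is traded for vibration: the correction comes from vibrations that have grown stiffer or softer. Class aside, over 14,077 computed steps in which one molecule becomes another, none larger than 26 non-hydrogen atoms, the correction has a median of 0.0 kcal/mol, and four in five lie between -0.9 kcal/mol and +1.8 kcal/mol; where no class is known, nothing is added to the electronic reaction energy; keep a margin of 1.8 kcal/mol. Within the class, over 134 counted steps, the correction has its median at +1.6 kcal/mol; +1.5 kcal/mol to +1.9 kcal/mol holds four of five; this step's own correction lies at the lower end of that range. The class's rule gives a further step's reaction energy with zero-point energy as its electronic reaction energy plus 1.6 kcal/mol, give or take 0.3 kcal/mol, as far as that range reaches from the median; the two margins come from how far the corrections scatter; the error of the level itself is in neither. Here the rule by the count of molecules leaves -22.0 kcal/mol as it stands, and the calculation gives -20.5 kcal/mol: a gap of 1.5 kcal/mol, inside that rule's margin of 1.8 kcal/mol. The class's rule on this step: -22.0 kcal/mol plus 1.6 kcal/mol gives -20.4 kcal/mol, 0.1 kcal/mol from the computed -20.5 kcal/mol, inside the class's margin of 0.3 kcal/mol; of the two the class's rule lands nearer. On the same geometries the more reliable ωB97M-V/def2-TZVP gives this step an electronic reaction energy of -30.6 kcal/mol.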